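Look at the two molecules as they are drawn. In `COc1ccc([C:5]#[N+:9][CH2-:4])cc1` the carbon C5 carries a methoxyphenyl ring and is triply bonded to N9, which bears the formal positive charge; the methylene C4 on the other side of N9 bears the negative one. In `CO[CH:2]=[CH2:1]` the methoxy group sits on C2, and C1 is a plain methylene end. The product `COc1ccc([C:5]2=[N:9][CH2:4][CH2:1][C@@H:2]2OC)cc1` has a five-membered ring. What has to happen? C5-C2 forms and C4-C1 forms, C5-N9 drops to a double bond, and C2-C1 drops to a single bond. So the carbon with the aryl group ends up next to the carbon with the methoxy group.

How high is the barrier of this step? And how many answers does that question have for one saddle point? You need a convention before any number: barriers are counted from the separated molecules; unless something else is named they are given in electronic energy, in the gas phase, at ωB97M-V/def2-TZVP//B3LYP-D3(BJ)/def2-SVP. On that footing the calculation gives a barrier in electronic energy above the separated molecules at ωB97M-V/def2-TZVP//B3LYP-D3(BJ)/def2-SVP in the gas phase that comes to 9.8 kcal/mol.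

Now we go through the kinds of energy in turn. With the vibrational ground level counted in, you get a barrier in electronic energy with zero-point energy above the separated molecules at ωB97M-V/def2-TZVP//B3LYP-D3(BJ)/def2-SVP in the gas phase that comes to 10.6 kcal/mol. Then comes a barrier in enthalpy above the separated molecules at ωB97M-V/def2-TZVP//B3LYP-D3(BJ)/def2-SVP in the gas phase that comes to 10.2 kcal/mol. What does the free energy do? Here going from electronic energy to free energy (harmonic, 1 atm) at B3LYP-D3(BJ)/def2-SVP in the gas phase raises the barrier, counted from the separated molecules, by 13.0 kcal/mol. Treat the low modes differently and the computed result is a barrier in free energy (low modes after Grimme, 1 atm) above the separated molecules at ωB97M-V/def2-TZVP//B3LYP-D3(BJ)/def2-SVP in the gas phase that comes to 23.7 kcal/mol. One term I will spell out for you: the standard state of a free energy for dissolved species is the reference concentration of one mole per litre at which every species is counted, in place of the reference pressure used for a gas. With that reference the saddle point stands at a barrier in free energy (low modes after Grimme, 1 M) above the separated molecules at ωB97M-V/def2-TZVP//B3LYP-D3(BJ)/def2-SVP in the gas phase that comes to 21.8 kcal/mol.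

Now leave the geometries alone and change the level. Side by side, with the saddle point and the minima on both sides kept as optimised at B3LYP-D3(BJ)/def2-SVP, the barrier in electronic energy above the separated molecules in the gas phase comes to 6.1 kcal/mol at B3LYP-D3(BJ)/def2-SVP, 4.9 kcal/mol at B3LYP-D3(BJ)/6-31G(d), 7.2 kcal/mol at PBE0-D3(BJ)/def2-TZVP, 8.5 kcal/mol at ωB97X-D/def2-SVP and 9.8 kcal/mol at ωB97M-V/def2-TZVP. What are the shifts against the geometry's own level? In turn, set against B3LYP-D3(BJ)/def2-SVP, B3LYP-D3(BJ)/6-31G(d)//B3LYP-D3(BJ)/def2-SVP lowers the barrier, counted from the separated molecules, by 1.2 kcal/mol, both in electronic energy in the gas phase. Next, set against B3LYP-D3(BJ)/def2-SVP, PBE0-D3(BJ)/def2-TZVP//B3LYP-D3(BJ)/def2-SVP raises the barrier, counted from the separated molecules, by 1.1 kcal/mol, both in electronic energy in the gas phase. Finally, set against B3LYP-D3(BJ)/def2-SVP, ωB97X-D/def2-SVP//B3LYP-D3(BJ)/def2-SVP raises the barrier, counted from the separated molecules, by 2.4 kcal/mol, both in electronic energy in the gas phase.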